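Look at the groups on the reacting carbons in `O=c1o[cH:4][c:2](C(F)(F)F)[cH:9][cH:5]1.c1coc([C:3]#[CH:8])c1>>O=C1O[C@H:4]2[C:2](C(F)(F)F)=[CH:9][C@@H:5]1[CH:8]=[C:3]2c1ccco1`: the trifluoromethyl group stands on C2 of the ring, and the furan ring stands on C3 of the alkyne. The step drawn here, read from left to right, is a Diels-Alder reaction of a 2-pyrone with an alkyne.

The ring partner is `O=c1[cH:5][cH:9][c:2](C(F)(F)F)[cH:4]o1`. Its six ring atoms are the ring oxygen, the carbonyl carbon and four carbons in the row C4, C2, C9, C5. C4 bears one hydrogen and is bonded to the ring oxygen. C5 bears one hydrogen and is bonded to the carbonyl carbon. These two ends of the row are the carbons that take up new bonds. C2 stands next to C4, and C9, with one hydrogen, lies between C2 and C5.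

The alkyne partner is `[CH:8]#[C:3]c1ccco1`. Its triple bond is C8-C3: C8 is the terminal carbon with one hydrogen, and C3 carries the furan ring, attached through the ring carbon next to the furan oxygen.

Two bonds form, C5-C8 and C4-C3. The end of the row beside the carbonyl carbon joins the terminal alkyne carbon, and the end beside the ring oxygen joins the carbon that carries the furan. With the ring drawn with double bonds at C2-C4 and C5-C9, C2-C4 drops to a single bond and C5-C9 drops to a single bond, while C9-C2 rises to a double bond. C8-C3 changes from a triple bond to a double bond.

The product is `O=C1O[C@@H:4]2[C:3](c3ccco3)=[CH:8][C@H:5]1[CH:9]=[C:2]2C(F)(F)F`. Its new feature is a six-membered carbon ring of C4, C2, C9, C5, C8 and C3, spanned from C4 to C5 by the lactone bridge of ring oxygen and carbonyl carbon. C4 now bears the ring oxygen, C2, C3 and one hydrogen; C5 bears the carbonyl carbon, C9, C8 and one hydrogen.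

Both barriers count from the separated molecules, at B3LYP-D3(BJ)/def2-SVP, with geometries and harmonic frequencies of that level, as ideal gases at 298.15 K and 1 atm each; in this class two molecules meet at the saddle point. The Gibbs free energy of activation is the electronic barrier plus the changes in zero-point energy and thermal enthalpy, plus the entropy term, which is minus the temperature times the change in entropy. A correction of +13.7 kcal/mol leads from 15.9 kcal/mol in electronic energy to 29.6 kcal/mol in free energy. Two molecules become one unit at the saddle point, so free motion turns into vibration: the entropy term alone comes to +13.3 kcal/mol. In the 157 reactions counted for this class the median correction is +13.5 kcal/mol, four in five from +12.4 kcal/mol to +14.8 kcal/mol; here it lies inside that range. A margin of 1.3 kcal/mol around the electronic barrier plus 13.5 kcal/mol took in at least four in five of these reactions: keep it for a further reaction. Here: 29.4 kcal/mol by the sum, 29.6 kcal/mol by the calculation: 0.2 kcal/mol apart, inside the margin.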